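The forecaster could see the drawn structures, the bonds that change, the level of theory, the medium and the question asked; it could see no number of the calculation, neither an energy nor a distance. What follows sets its reasoning beside the computed result, item by item.

The step in question is `[Cl:2][C:5][Cl:8].CC[C:6]#[C:7]C(F)(F)F>>CC[C:6]1=[C:7](C(F)(F)F)[C:5]1([Cl:2])[Cl:8]`. The step drawn here, read from left to right, is an addition of a singlet carbene to an alkyne (a cyclopropene forms). Partner A is `[Cl:2][C:5][Cl:8]`, which bears Cl2, C5 and Cl8, and partner B is `CC[C:6]#[C:7]C(F)(F)F`, which bears C6 and C7. In partner A, C5 carries two chlorine atoms, Cl2 and Cl8. In partner B, C6 and C7 are joined by a triple bond; C6 bears an ethyl group and C7 a trifluoromethyl group. Two bonds form, C5-C6 and C5-C7, and no bond is drawn as breaking. The drawn product holds a three-membered ring with a double bond in it and two chlorine atoms on its third ring atom.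

The forecaster pictured the carbene as an electrophile reaching toward the triple bond with its empty orbital. It reasoned that positive charge should build on the alkyne carbon further from the carbene. The forecaster judged that C6 with its ethyl group should bear that charge better than C7 with its trifluoromethyl group. It concluded that the carbene should lean toward C7, and it expected C5-C7 to be the shorter forming bond and C5-C6 the longer. The forecaster argued that an alkyne should be a poorer partner than an alkene for this carbene. It reasoned that the trifluoromethyl group should drain electron density from the triple bond. It expected a barrier above that of a simple alkene. The forecaster reasoned that the step should release energy and that the forming bonds should stay long, so the transition state should lie early.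

The computed path can now be taken one question at a time, beginning with the saddle point. The located structure has a single imaginary frequency of 303i cm-1, and the path runs in one stage. The division of the motion belongs to the mode itself. C5-C6 makes up 80% of the stretching of the two forming bonds in the imaginary mode, and C5-C7 makes up 20% of the stretching of the two forming bonds in the imaginary mode.

Next come the distances across which the new bonds are being made. The optimised structure has C5-C6 at 2.13 Å at the transition state. The forecast of 2.55 Å for C5-C6 was 0.42 Å too long. For the other forming bond the same structure has C5-C7 at 2.61 Å. The forecast of 2.15 Å for C5-C7 was 0.46 Å too short. The product minimum supplies the reference for these distances, with C5-C6 at 1.47 Å at the product end of the path and C5-C7 at 1.45 Å.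

Distances are one measure of the saddle point, and electron counts are another. Here, by bond order is meant the Wiberg bond order in the IAO basis, by charge the IAO charge, at B3LYP-D3(BJ)/def2-SVP. The forming bonds appear as C5-C6 with a bond order of 0.29 at the transition state and C5-C7 with a bond order of 0.24. Partner B contributes C6-C7 with a bond order of 2.48. Partner A contributes Cl2-C5 with a bond order of 1.22 and C5-Cl8 with a bond order of 1.22. Set against the two ends of the path, C5-C6 stands at 28% of its change in bond order, and C5-C7 stands at 23% of its change in bond order. The two forming bonds have made 26% of their change in bond order on average. The blind forecast that the transition state would be early holds: the transition state is early.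

The frontier orbitals of the two partners offer two pairings. The gap from the HOMO of partner A to the LUMO of partner B at B3LYP-D3(BJ)/def2-SVP, 7.1 eV, is larger than the gap from the HOMO of partner B to the LUMO of partner A at B3LYP-D3(BJ)/def2-SVP, 4.7 eV. On the charge balance, partner A has taken up 0.09 e of charge at the transition state, and partner B has given up 0.09 e of charge at the transition state.

The energies remain, and they need a stated convention. Here, unless the sentence names something else, read every energy as electronic energy at ωB97M-V/def2-TZVP on geometries from B3LYP-D3(BJ)/def2-SVP in the gas phase and every barrier as measured from the complex of the two partners. The overall balance comes first, where the calculation assigns the step a reaction energy of -63.0 kcal/mol at ωB97M-V/def2-TZVP//B3LYP-D3(BJ)/def2-SVP in the gas phase, in electronic energy, between the minima at the two ends of the path.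

The effect of a surrounding medium was examined on the barrier. At B3LYP-D3(BJ)/def2-SVP, in electronic energy, the SMD (solvation model based on density) continuum model of acetonitrile in place of the gas phase moves the barrier, counted from the complex of the two partners, by 0.1 kcal/mol: the two values count as about the same. At B3LYP-D3(BJ)/def2-SVP, in electronic energy, the SMD (solvation model based on density) continuum model of toluene in place of the gas phase moves the barrier, counted from the complex of the two partners, by 0.2 kcal/mol: the two values count as about the same.

The final question is the height of the barrier across the density functionals. Keeping the structures of the saddle point and of the minima on both sides as B3LYP-D3(BJ)/def2-SVP gave them, the barrier in electronic energy above the complex of the two partners in the gas phase is 4.3 kcal/mol at B3LYP-D3(BJ)/def2-SVP, 7.5 kcal/mol at M06-2X/def2-TZVP, 7.6 kcal/mol at ωB97X-D/6-311+G(d,p), 7.6 kcal/mol at ωB97X-D/def2-SVP and 8.3 kcal/mol at ωB97M-V/def2-TZVP. The blind forecast of 11.0 kcal/mol for the barrier in electronic energy above the complex of the two partners at ωB97M-V/def2-TZVP//B3LYP-D3(BJ)/def2-SVP in the gas phase was 2.7 kcal/mol too high.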